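The forecaster saw the drawn structures and the bonds that were to change; it saw no number of the calculation. The step as drawn is `FC(F)(F)/[CH:4]=[CH:7]/[CH:1]=[CH2:5].CCC(=O)/[CH:8]=[CH:9]/C>>CCC(=O)[C@H:8]1[C@H:4](C(F)(F)F)[CH:7]=[CH:1][CH2:5][C@@H:9]1C`. As drawn, from left to right, this step is a Diels-Alder reaction. Partner A is `[CH2:5]=[CH:1]/[CH:7]=[CH:4]/C(F)(F)F`, which bears C1, C4, C5 and C7, and partner B is `C/[CH:9]=[CH:8]/C(=O)CC`, which bears C8 and C9.

What can be read off the drawing? The trifluoromethyl group stands on C4, at one end of the four-carbon chain C4, C7, C1, C5, and C5 is a methylene end. Partner B carries the propanoyl group on C8 and a methyl group on C9. The new bonds C5-C9 and C4-C8 form, C1-C7 rises to a double bond, and C5-C1, C7-C4 and C9-C8 each drop to a single bond. The product is a six-membered carbon ring. The path followed here is exo, with the propanoyl group as the reference group.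

How high should the climb be? The forecaster reasoned that the trifluoromethyl group would drain electron density from the four-carbon chain. It reasoned that the ketone would drain density from the carbon-carbon double bond of partner B. The forecaster concluded that neither partner would be a good donor for the other. The forecaster thought the methyl group on C9 would get in the way of the attacking carbon. The forecaster assumed that the price of joining two molecules would count in full in the free energy. From all this the forecaster guessed a figure for the free energy barrier.

How should the two new bonds compare? The forecaster reasoned that C4-C8 would lag because it would join two substituted carbons, both electron-poor. It expected C5-C9 to be the shorter bond because the unsubstituted, more nucleophilic end would meet the electrophilic carbon C9. It guessed a length for each bond, and it judged that the transition state would be central.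

Now the calculation. How many stages does the path have? The path has a single stage.

How long are the two forming bonds at the saddle point? The optimised structure has C5-C9 at 2.08 Å at the transition state. The forecast of 2.18 Å for C5-C9 is 0.10 Å longer than the calculated value and counts as a hit. At the trifluoromethyl end of the chain, the calculation places C4-C8 at 2.44 Å. The forecast of 2.32 Å for C4-C8 is 0.12 Å shorter than the calculated value and counts as a hit. The ring of the product closes with C5-C9 at 1.54 Å at the product end of the path and C4-C8 at 1.55 Å.

How far have the bonds come at the saddle point? By bond order is meant the Wiberg bond order in the IAO basis, by charge the IAO charge, at B3LYP-D3(BJ)/def2-SVP. The two forming bonds show a bond order of 0.44 for C5-C9 at the transition state and a bond order of 0.28 for C4-C8. The chain of partner A shows a bond order of 1.38 for C1-C7, a bond order of 1.44 for C5-C1 and a bond order of 1.51 for C7-C4. In partner B the figure is a bond order of 1.41 for C9-C8. C5-C9 has made 44% of its change in bond order, and C4-C8 has made 29% of its change in bond order. On average the two forming bonds stand at 37% of their change in bond order. The blind forecast that the transition state would be central does not hold: the saddle point is early.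

What does the saddle point cost? Unless something else is named, an energy here is a free energy (harmonic, 1 atm) at ωB97M-V/def2-TZVP on geometries from B3LYP-D3(BJ)/def2-SVP in the gas phase and a barrier is counted from the separated molecules. The balance of the whole step stands at a -26.3 kcal/mol reaction energy at ωB97M-V/def2-TZVP//B3LYP-D3(BJ)/def2-SVP in the gas phase, in free energy (harmonic, 1 atm), between the separate, relaxed molecules of the two sides. The 21.2 kcal/mol of electronic energy to distort partner A, the 13.1 kcal/mol of electronic energy to distort partner B and the electronic interaction energy of -23.9 kcal/mol between them add up to the barrier of 10.4 kcal/mol in electronic energy above the separated molecules at B3LYP-D3(BJ)/def2-SVP in the gas phase. The climb that the step must make comes to a barrier of 34.4 kcal/mol at ωB97M-V/def2-TZVP//B3LYP-D3(BJ)/def2-SVP in the gas phase, in free energy (harmonic, 1 atm), above the separated molecules. The blind forecast of 35.0 kcal/mol for the barrier in free energy (harmonic, 1 atm) above the separated molecules at ωB97M-V/def2-TZVP//B3LYP-D3(BJ)/def2-SVP in the gas phase lies 0.6 kcal/mol over the calculated value and counts as a hit.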